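`C[Si](C)(C)C[C:7]#[CH:6].C1CO[BH:3]O1`

Look at the two drawn molecules, and start with what sits on the atoms that react. C6 is the end carbon of the alkyne and bears one hydrogen. C7, its neighbour across the triple bond, bears a methylene group, and that methylene carries the trimethylsilyl group. In the other molecule, B3 holds H3 and two ring oxygens. Here is the reaction as drawn: `C[Si](C)(C)C[C:7]#[CH:6].C1CO[BH:3]O1>>C[Si](C)(C)C/[CH:7]=[CH:6]/[B:3]1OCCO1`. As drawn, from left to right, this step is a hydroboration of an alkyne by a free monomeric borane, boron and hydrogen adding to one side over four centres.

What changes? You can read that straight off the drawing. Two bonds form, C6-B3 and C7-H3, and one breaks, B3-H3. C6-C7 is drawn triple on the left and double on the right. So boron ends up on the end carbon, and the hydrogen that boron held ends up on C7.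

The drawing leaves some questions open, and you should keep them in mind. How high is the barrier to this change? How much does that number differ from one level to another? And what is the reaction energy at each level?

First, what stays fixed? The calculation located the saddle point and the minima on both sides at B3LYP-D3(BJ)/def2-SVP. Every other level you meet today is a single point on those geometries. Unless something else is named, barriers are counted from the separated molecules and given in electronic energy, in the gas phase, at B3LYP-D3(BJ)/def2-SVP.

So what do you get at the level of the optimisation? The calculation arrives at a barrier that comes to 28.7 kcal/mol above the separated molecules, in electronic energy at B3LYP-D3(BJ)/def2-SVP in the gas phase. Stay with that basis set for the next single point, and you have a barrier that comes to 35.7 kcal/mol above the separated molecules, in electronic energy at B3LYP/def2-SVP//B3LYP-D3(BJ)/def2-SVP in the gas phase. Change the basis set next, and the single point delivers a barrier that comes to 34.3 kcal/mol above the separated molecules, in electronic energy at B3LYP-D3(BJ)/def2-TZVP//B3LYP-D3(BJ)/def2-SVP in the gas phase. Another functional on that basis set brings a barrier that comes to 32.1 kcal/mol above the separated molecules, in electronic energy at ωB97X-D/def2-TZVP//B3LYP-D3(BJ)/def2-SVP in the gas phase.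

Now turn to the two ends of the path. What lies between the two sides? The level of the optimisation reports a -52.0 kcal/mol reaction energy between the separate, relaxed molecules of the two sides, in electronic energy at B3LYP-D3(BJ)/def2-SVP in the gas phase. The first single point comes with a -47.6 kcal/mol reaction energy between the separate, relaxed molecules of the two sides, in electronic energy at B3LYP/def2-SVP//B3LYP-D3(BJ)/def2-SVP in the gas phase. The second has a -47.5 kcal/mol reaction energy between the separate, relaxed molecules of the two sides, in electronic energy at B3LYP-D3(BJ)/def2-TZVP//B3LYP-D3(BJ)/def2-SVP in the gas phase. The third gives you a -49.4 kcal/mol reaction energy between the separate, relaxed molecules of the two sides, in electronic energy at ωB97X-D/def2-TZVP//B3LYP-D3(BJ)/def2-SVP in the gas phase.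

Back to the saddle point. How far apart do the barriers stand, level by level? Take the single points in the same order as before. With B3LYP-D3(BJ)/def2-SVP as the reference, B3LYP/def2-SVP//B3LYP-D3(BJ)/def2-SVP gives a barrier, counted from the separated molecules, that is 7.0 kcal/mol higher, in electronic energy in the gas phase. For the second one, with B3LYP-D3(BJ)/def2-SVP as the reference, B3LYP-D3(BJ)/def2-TZVP//B3LYP-D3(BJ)/def2-SVP gives a barrier, counted from the separated molecules, that is 5.6 kcal/mol higher, in electronic energy in the gas phase. And for the third, with B3LYP-D3(BJ)/def2-SVP as the reference, ωB97X-D/def2-TZVP//B3LYP-D3(BJ)/def2-SVP gives a barrier, counted from the separated molecules, that is 3.4 kcal/mol higher, in electronic energy in the gas phase.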